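The reactant end of the path holds two molecules, and the step as drawn joins them: `C[N-:9][N+:3]#[C:7]c1ccccc1.OC[C:2]#[CH:4]>>C[n:9]1[n:3][c:7](-c2ccccc2)[c:2](CO)[cH:4]1`. The step drawn here, read from left to right, is a 1,3-dipolar cycloaddition of a nitrile imine to an alkyne.

In the nitrile imine a methyl group stands on N9, which carries the formal negative charge. N9 is bonded to N3, which carries the formal positive charge, and N3 is triply bonded to C7, which bears the phenyl ring. In the alkyne, C2 and C4 are joined by a triple bond; C2 bears the hydroxymethyl group, and C4 is the terminal carbon with its hydrogen. Two bonds form, C7-C2 and N9-C4, and each links an end of the chain N9, N3, C7 to a carbon of the alkyne. A ring of five atoms closes, made up of N9, N3, C7, C2 and C4. In the drawn ring C7 still bears the phenyl ring, C2 the hydroxymethyl group, N9 the methyl group, and C4 its hydrogen.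

Two conventions are needed for what comes next. Energies are given in electronic energy at B3LYP-D3(BJ)/def2-SVP in the gas phase and a barrier is counted from the complex of the two partners, unless something else is named. By bond order is meant the Wiberg bond order in the IAO basis.

Where on the path does the transition state lie? The transition state is reached at 22% of the stretch of the path in which the bonds change. The atoms to look at there are C7 with C2 and N9 with C4. Once 22% of the stretch of the path in which the bonds change lies behind, the electronic energy at B3LYP-D3(BJ)/def2-SVP in the gas phase has come to 7.1 kcal/mol above the complex of the two partners; C7-C2 measures 2.41 Å (bond order 0.20), N9-C4 measures 2.34 Å (0.21).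

How high is that transition state? The climb to it comes out as a barrier of 7.1 kcal/mol at B3LYP-D3(BJ)/def2-SVP in the gas phase, in electronic energy, above the complex of the two partners. Beside it stands a barrier of 9.1 kcal/mol at ωB97M-V/def2-TZVP//B3LYP-D3(BJ)/def2-SVP in the gas phase, in electronic energy, above the complex of the two partners.

How far have the two forming bonds come at the transition state? Early or late is judged here by the bond orders: on average the two forming bonds have come 15% of their way at the transition state (early under 40%, late over 60%), which makes it early; the place on the way, in per cent of the stretch, is a second measure. Which of the two has come further there? At the transition state, N9-C4 and C7-C2 are about equally far along.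

And along the path, do N9-C4 and C7-C2 change together or one after the other? Along the path N9-C4 and C7-C2 change together. At which point of the stretch does each pass its midpoint? C7-C2 is half changed at 51% of the stretch of the path in which the bonds change, and N9-C4 is half changed at 51% of that stretch.

Next the same two pairs of atoms, C7 with C2 and N9 with C4, are the ones to read. Once 76% of the stretch of the path in which the bonds change lies behind, the electronic energy at B3LYP-D3(BJ)/def2-SVP in the gas phase has come to 51.8 kcal/mol below the complex of the two partners; C7-C2 measures 1.71 Å (bond order 0.99), N9-C4 measures 1.65 Å (0.97). The path goes on beyond the point at 76% of that stretch: the energy there is still 56.3 kcal/mol above the minimum at the product end of the path. The step has a reaction energy of -108.1 kcal/mol at B3LYP-D3(BJ)/def2-SVP in the gas phase, in electronic energy, between the minima at the two ends of the path.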